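`C[N-:6][N+:4]#[C:8]C(F)(F)F.C/[CH:5]=[CH:7]/C>>C[N:6]1[N:4]=[C:8](C(F)(F)F)[C@@H:5](C)[C@@H:7]1C`

`C[N-:6][N+:4]#[C:8]C(F)(F)F.CO/[CH:5]=[CH:7]/C>>CO[C@@H:5]1[C:8](C(F)(F)F)=[N:4][N:6](C)[C@H:7]1C`

Taken from left to right as drawn, the one reaction is a 1,3-dipolar cycloaddition of a nitrile imine to an alkene and so is the other.

One swap separates the two drawings: the methyl group on C5 in the methyl member is a methoxy group on C5 in the methoxy member. Everything else is drawn alike, so these notes cover both at once. Left-hand side, two separate molecules. One is the nitrile imine: a chain of N6, N4 and C8, with a methyl group on N6, the trifluoromethyl group on C8, a negative formal charge on N6 and a positive one on N4. The other is an alkene, its double bond between C5 and C7, with a methyl group on C7 and the varied group on C5. Right-hand side, one molecule: a five-membered ring of N6, N4, C8, C5 and C7, with no formal charges. New on the right are C8-C5 and N6-C7, the two bonds that close the ring. C5-C7 drops to a single bond. C8-N4 is drawn triple on the left and double on the right. No atom pair loses its bond altogether. The varied group sits directly on C5, an atom whose bonds change, on both sides: on an alkene carbon at the left, on a ring carbon bonded to C8 and C7 at the right. In the methoxy member, oxygen is the atom attached to C5.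

In the solvent model no structure is relaxed again: reactants and products stand as optimised in the gas phase; lower means more negative or less positive, and a lower member is named only where the two differ by more than 1.0 kcal/mol; right-hand side less left-hand side, taken between the separate, relaxed molecules of the two sides: that is either member's reaction energy; the reaction energies compared are electronic ones, from the single level B3LYP-D3(BJ)/def2-SVP.

For the reaction energy in the gas phase the calculation returns -71.1 kcal/mol for the methyl member and -66.3 kcal/mol for the methoxy member; the two differ by 4.8 kcal/mol, with the methyl member the lower.

In a conductor-like polarizable continuum model of toluene, -71.0 kcal/mol is computed as the reaction energy of the methyl member, -65.9 kcal/mol as that of the methoxy member; the difference comes to 5.1 kcal/mol, and the lower value belongs to the methyl member.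

The difference, the methoxy member's reaction energy less the methyl member's, is itself a reaction energy: that of a formal exchange, the methoxy member's reaction run forwards and the methyl member's run backwards.

On going from the gas phase to the conductor-like model of toluene the reaction energy of the methyl member shifts by +0.1 kcal/mol, the one of the methoxy member by +0.4 kcal/mol: the difference goes from +4.8 kcal/mol to +5.1 kcal/mol, a change of 0.3 kcal/mol.

In this class, where 149 pairs of 178 reactions are counted, the median shift of a reaction energy is 0.7 kcal/mol in size, the median change of a difference 0.4 kcal/mol; eight in ten differences change by 0.6 kcal/mol or less; of 101 pairs with a lower member in the gas phase, that member is still the lower in the conductor-like model of toluene in 92, the other one in none, and the call is too close in 9; this pair was itself counted.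

For a pair of the class that was not counted, take the difference in the conductor-like model of toluene to be its value in the gas phase: within 0.6 kcal/mol of that value eight times out of ten; the ranking is kept in 92 of 101 ranked pairs; for a single reaction energy the median shift is 0.7 kcal/mol, above the difference's 0.4 kcal/mol yet under two times that; the 0.6 kcal/mol reflects how the differences scatter, not how accurate the continuum model is.

Carried over unchanged, this pair's difference would be off by 0.3 kcal/mol, within the 0.6 kcal/mol allowed; the ranking is the same both times: the methyl member lies lower in the gas phase and in the conductor-like model of toluene.

How often such an estimate holds was counted on some computed cases of the class; for further cases it may hold less often.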